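The bonds to make and break, by atom label, come from this drawing: `CC[C:9]#[N+:7][N-:2][C:4](C)=[CH2:1]>>CC[C:9]1=[N:7][N:2]=[C:4](C)[CH2:1]1`. The step drawn here, read from left to right, is a 1,5-electrocyclisation of an N-vinyl nitrile imine.

C9-C1 is the one new bond, and no bond is lost outright. The starting material, `[CH2:1]=[C:4](C)[N-:2][N+:7]#[C:9]CC`, is an open chain running from C9 through N7 and N2 to C4 and C1. N7 bears the plus charge and N2 the minus charge. C9 carries an ethyl group, C4 carries a methyl group, and C1 is a methylene end with two hydrogens. The product, `CC[C:9]1=[N:7][N:2]=[C:4](C)[CH2:1]1`, is a neutral ring of five atoms, three carbons and two nitrogens. C9-N7 is triple on the reactant side and double on the product side. N2-C4 rises to a double bond, and C4-C1 drops to a single bond. C1 is the ring methylene, between C4 and C9.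

Electronic energies in the gas phase are used throughout; a reaction energy is the difference between the reactant and the product, each at its lowest located minimum; both levels are run on one set of geometries, from B3LYP-D3(BJ)/def2-SVP. The reaction energy of this step is -39.9 kcal/mol at B3LYP-D3(BJ)/def2-SVP, -50.5 kcal/mol at ωB97M-V/def2-TZVP, a shift of -10.6 kcal/mol. For this class (133 counted steps), the shift has its median at -11.2 kcal/mol; -12.4 kcal/mol to -10.3 kcal/mol holds eight of ten; among those counted, this step lies inside that span. For a further step in this class, take 11.2 kcal/mol off its reaction energy at B3LYP-D3(BJ)/def2-SVP to estimate the one at ωB97M-V/def2-TZVP, give or take 1.2 kcal/mol (how far that span reaches from its median); the margin is on the shift between the two levels alone, not on how accurate either level is. Worked on this step, -39.9 kcal/mol less 11.2 kcal/mol makes -51.1 kcal/mol, against -50.5 kcal/mol at ωB97M-V/def2-TZVP; the two values lie 0.6 kcal/mol apart, inside the margin.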